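How high is the barrier of this step, and what exactly does that number count?

Look at the drawing first: `C=C(C)/[CH:3]=[CH:9]\[CH:2]=[CH:5]/[CH2:4]CC>>C=C(C)[CH2:3]/[CH:9]=[CH:2]\[CH:5]=[CH:4]\CC`. C4 carries an ethyl group and H4. C3, at the other end of the chain, is joined to an isopropenyl group. Between them lie C9, C2 and C5, and the reactant has its double bonds at C3-C9 and C2-C5. The product has the former H4 on C3, so H4-C3 forms and H4-C4 breaks. C4-C5 rises to a double bond, C2-C9 rises to a double bond, C5-C2 drops to a single bond and C9-C3 drops to a single bond.

As drawn, from left to right, this step is a [1,5]-sigmatropic hydrogen shift.

From these structures the forecaster reasoned that the diene already had the cis geometry the shift requires. It expected no large conformational penalty. The ethyl group on C4 was expected to weaken the breaking bond slightly and to pull the barrier a little below that of the bare parent diene. The forecaster argued that the isopropenyl group would work against this, since its conjugation with the diene would be interrupted. For the reaction energy, the forecaster reasoned that both sides would have the same count of double bonds. Loss of the triene conjugation should cost the product something. A trans double bond between C4 and C5 should pay some of that back. On balance the product was expected to lie slightly uphill.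

To put a number on the step, barriers are counted from the reactant at its lowest located minimum; unless something else is named they are given in electronic energy, in the gas phase, at ωB97M-V/def2-TZVP//B3LYP-D3(BJ)/def2-SVP. The climb to the saddle point comes out as a 37.9 kcal/mol barrier in electronic energy above the reactant at its lowest located minimum at ωB97M-V/def2-TZVP//B3LYP-D3(BJ)/def2-SVP in the gas phase. The blind forecast of 34.0 kcal/mol for the barrier in electronic energy above the reactant at its lowest located minimum at ωB97M-V/def2-TZVP//B3LYP-D3(BJ)/def2-SVP in the gas phase came out 3.9 kcal/mol too low.

Now to the starting point of the count. The path itself begins at a minimum of its own, and that start yields a 35.7 kcal/mol barrier in electronic energy above the minimum at the reactant end of the path at ωB97M-V/def2-TZVP//B3LYP-D3(BJ)/def2-SVP in the gas phase.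

The method can be varied next. On the geometries optimised at B3LYP-D3(BJ)/def2-SVP, the saddle point's and those of the minima on both sides, the barrier in electronic energy above the reactant at its lowest located minimum in the gas phase comes to 36.2 kcal/mol at B3LYP-D3(BJ)/def2-SVP, 40.3 kcal/mol at B3LYP/6-31G(d), 37.7 kcal/mol at ωB97X-D/6-311+G(d,p) and 37.9 kcal/mol at ωB97M-V/def2-TZVP. Measured against the geometry's own level, in electronic energy in the gas phase, the change from B3LYP-D3(BJ)/def2-SVP to B3LYP/6-31G(d)//B3LYP-D3(BJ)/def2-SVP raises the barrier, counted from the reactant at its lowest located minimum, by 4.1 kcal/mol. Likewise, in electronic energy in the gas phase, the change from B3LYP-D3(BJ)/def2-SVP to ωB97X-D/6-311+G(d,p)//B3LYP-D3(BJ)/def2-SVP raises the barrier, counted from the reactant at its lowest located minimum, by 1.5 kcal/mol.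

Solvent comes last, through two continuum models in each of two solvents. Going from the gas phase to a conductor-like polarizable continuum model of acetonitrile at B3LYP-D3(BJ)/def2-SVP, in electronic energy, moves the barrier, counted from the reactant at its lowest located minimum, by 0.5 kcal/mol, which counts as about the same, and going from the gas phase to the SMD (solvation model based on density) continuum model of acetonitrile at B3LYP-D3(BJ)/def2-SVP, in electronic energy, moves the barrier, counted from the reactant at its lowest located minimum, by 0.8 kcal/mol, which counts as about the same. Then, going from the gas phase to a conductor-like polarizable continuum model of toluene at B3LYP-D3(BJ)/def2-SVP, in electronic energy, moves the barrier, counted from the reactant at its lowest located minimum, by 0.3 kcal/mol, which counts as about the same, and going from the gas phase to the SMD (solvation model based on density) continuum model of toluene at B3LYP-D3(BJ)/def2-SVP, in electronic energy, moves the barrier, counted from the reactant at its lowest located minimum, by 0.5 kcal/mol, which counts as about the same.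

That leaves the place where the step leads. The step closes with a -1.7 kcal/mol reaction energy in electronic energy between the minima at the two ends of the path at ωB97M-V/def2-TZVP//B3LYP-D3(BJ)/def2-SVP in the gas phase. The geometry's level yields a -0.6 kcal/mol reaction energy in electronic energy between the minima at the two ends of the path at B3LYP-D3(BJ)/def2-SVP in the gas phase. The calculation also has a -1.3 kcal/mol reaction energy in electronic energy between the separate, relaxed molecules of the two sides at ωB97M-V/def2-TZVP//B3LYP-D3(BJ)/def2-SVP in the gas phase. The blind forecast of 2.0 kcal/mol for the reaction energy in electronic energy between the separate, relaxed molecules of the two sides at ωB97M-V/def2-TZVP//B3LYP-D3(BJ)/def2-SVP in the gas phase came out 3.3 kcal/mol too high.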